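Read the structures as drawn: `O=C(Oc1ccc(/C=C/C(=O)c2c(OC)cc3c(CCC(O3)(C)C)c2OC(C(C)=C)=O)cc1)[C:1](C)=[CH2:8].C[CH:7]C>>C(=C\c1ccc(cc1)OC([C:1]([CH2:8][CH:7](C)C)C)=O)/C(=O)c1c(OC)cc2OC(CCc2c1OC(C(=C)C)=O)(C)C`. C8 is a bare methylene carbon, carrying two hydrogens and joined by its double bond to C1. C1 carries a methyl group and the carbonyl of an ester, and the oxygen of that ester sits on a benzene ring. That ring is tied through a second carbon-carbon double bond to a ketone, and a second ester of the same kind sits on the other ring. C7 is the radical carbon of the isopropyl radical, with two methyl groups and one hydrogen on it.

The step is an addition of a carbon radical at the unsubstituted end of an alkene that bears a carbonyl group. The C8-C7 bond forms. C8-C1 becomes single. In the product, C1 is the radical carbon, with the methyl group, the ester carbonyl and C8 as its three neighbours.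

How close are C8 and C7 at the transition state? How much has C8-C1 stretched there? The transition state has C8-C7 measuring 2.35 Å at the saddle and a C8-C1 distance of 1.35 Å at the transition state. The double bond of the substrate has a C8-C1 distance of 1.33 Å at the reactant end of the path. The product has C8-C7 measuring 1.54 Å at the product end of the path, beside C8-C1 at 1.49 Å at the path's product end.

What does it cost to reach that transition state, and how far down does the step finish? Geometries and energies rest on a neural network potential, OrbMol v2. One note on the numbers: gas-phase electronic energy is meant, counted from the partners' complex. The climb to the transition state comes out as a barrier of 4.4 kcal/mol. Over the whole step, the calculation shows a -29.6 kcal/mol reaction energy between the path's two minima. The barrier counts from a single conformer and arrangement of the partners, and a lower one is not ruled out. The potential was built to copy ωB97M-V with def2-TZVPD.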